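On seeing `COC(=O)[N:2]=[N+:1]=[N-:5].C[C:6](C)=[CH:7]C1CC1>>COC(=O)[N:2]1[N:1]=[N:5][C:6](C)(C)[C@H:7]1C1CC1`, the forecaster thought that the ester group on N2 would pull electron density out of the azide. The step drawn here, read from left to right, is a 1,3-dipolar cycloaddition of an azide to an alkene. Partner A is `COC(=O)[N:2]=[N+:1]=[N-:5]`, which bears N1, N2 and N5, and partner B is `C[C:6](C)=[CH:7]C1CC1`, which bears C6 and C7. As drawn, N2-C7 and N5-C6 are the two new bonds, and the product carries a five-membered ring of N2, N1, N5, C6 and C7. N2 carries the ester group and N5 is the bare end of the azide, while C6 bears two methyl groups and C7 bears the cyclopropyl ring.

The forecaster reasoned that those methyl groups and the cyclopropyl ring would make partner B a good electron donor toward partner A. It also argued that the same groups should stand in the way of the incoming nitrogens and push the barrier up. The forecaster reasoned that these two effects would set the height of the barrier, and it guessed a figure from them. The forecaster thought that N5 would be the more electrophilic end of the azide. It expected N5-C6 to be the shorter contact at the transition state and N2-C7 the longer one. In the forecaster's view the transition state should sit in the middle of the path, neither early nor late.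

In the calculation, the path runs in one stage. The optimised saddle point has N2-C7 at 2.27 Å at the transition state. The forecast of 2.35 Å for N2-C7 proved 0.08 Å too long, which counts as a hit. At the other end of the azide stands N5-C6 at 2.09 Å, and the forecast of 2.15 Å for N5-C6 proved 0.06 Å too long, which counts as a hit. For scale, the closed ring has N2-C7 at 1.47 Å at the product end of the path and N5-C6 at 1.50 Å.

Next comes the question of how far the bonds have come, and here by bond order is meant the Wiberg bond order in the IAO basis, by charge the IAO charge, at B3LYP-D3(BJ)/def2-SVP. The new contacts carry an N2-C7 bond order of 0.25 at the transition state and an N5-C6 bond order of 0.37. The bonds already present in the partners show an N2-N1 bond order of 1.33, an N1-N5 bond order of 2.10 and a C7-C6 bond order of 1.45. N2-C7 stands at 27% of its change in bond order, and N5-C6 stands at 39% of its change in bond order. The two forming bonds have made 33% of their change in bond order on average. The blind forecast that the transition state would be central does not hold: the saddle point is early.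

On the orbitals of the two partners, the gap from the HOMO of partner A to the LUMO of partner B at B3LYP-D3(BJ)/def2-SVP, 8.8 eV, is larger than the gap from the HOMO of partner B to the LUMO of partner A at B3LYP-D3(BJ)/def2-SVP, 4.5 eV. Now the energy. Unless something else is named, an energy here is an electronic energy at ωB97X-D/def2-TZVP on geometries from B3LYP-D3(BJ)/def2-SVP in the gas phase and a barrier is counted from the complex of the two partners. Bending the two partners into their saddle-point shapes costs energy, and the electronic distortion energy of partner B at B3LYP-D3(BJ)/def2-SVP in the gas phase, 9.2 kcal/mol, is smaller than that of partner A, 26.4 kcal/mol. The 26.4 kcal/mol of electronic energy to distort partner A, the 9.2 kcal/mol of electronic energy to distort partner B and the electronic interaction energy of -23.0 kcal/mol between them add up to the barrier of 12.6 kcal/mol in electronic energy above the separated molecules at B3LYP-D3(BJ)/def2-SVP in the gas phase. Across the whole step the calculation has a reaction energy that comes to -26.9 kcal/mol between the minima at the two ends of the path, in electronic energy at ωB97X-D/def2-TZVP//B3LYP-D3(BJ)/def2-SVP in the gas phase. For the climb itself, the computed value is a barrier of 26.0 kcal/mol above the complex of the two partners, in electronic energy at ωB97X-D/def2-TZVP//B3LYP-D3(BJ)/def2-SVP in the gas phase; the blind forecast of 20.0 kcal/mol for the barrier in electronic energy above the complex of the two partners at ωB97X-D/def2-TZVP//B3LYP-D3(BJ)/def2-SVP in the gas phase proved 6.0 kcal/mol too low.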